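The forecaster thought at once of a cycloaddition that closes both new bonds in a single event. What do the drawings alone allow? The starting materials are `COc1ccoc1`, a five-membered ring with one oxygen atom, and `C=CC(=O)OC`, an alkene that bears an ester group. The labelled reaction is `CO[c:1]1[cH:4][cH:9]o[cH:7]1.COC(=O)[CH:3]=[CH2:5]>>COC(=O)[C@H:3]1[C@@H:9]2O[C@@H:7]([C:1](OC)=[CH:4]2)[CH2:5]1`. Two bonds form, C9-C3 and C7-C5, and the product `COC(=O)[C@@H:3]1[CH2:5][C@H:7]2O[C@@H:9]1[CH:4]=[C:1]2OC` carries the ring oxygen as a bridge between C9 and C7. The methoxy group stands on C1, which is joined to C7. The ester group stands on C3.

From these positions the forecaster reasoned that the methoxy group would push electron density chiefly toward C7, and that C9 would feel it more weakly. It reasoned that the ester group would make C5 the electrophilic end of the alkene. The bond from C7 to C5 was therefore expected to be the more developed one at the saddle point, and the bond from C9 to C3 was expected to stay considerably longer. On the barrier the forecaster argued that the five-membered ring would be a reluctant reaction partner, since it would give up its cyclic stabilisation on the way to the bicyclic product. The forecaster thought that the cost of bringing two molecules together would add to the free energy barrier. With one bond advanced and the other only starting, the forecaster judged that the transition state would be central.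

Before any number, the names must be fixed: partner A is `CO[c:1]1[cH:4][cH:9]o[cH:7]1`, which bears C1, C4, C7 and C9, and partner B is `[CH2:5]=[CH:3]C(=O)OC`, which bears C3 and C5. What must be known next is the geometry of the saddle point, where the reacting atoms form a ring of six atoms in an endo arrangement, with the ester carbonyl group s-cis to the reacting double bond beside it. For the bond at the ester-bearing carbon the optimised structure has C9-C3 at 2.60 Å at the transition state. The forecast of 2.60 Å for C9-C3 is exactly the calculated value and counts as a hit. And the bond at the methylene end? Here the same structure shows C7-C5 at 1.90 Å. On this distance, the forecast of 2.12 Å for C7-C5 is 0.22 Å longer than the calculated value.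

Lengths alone do not say how much bonding there is. A convention is needed: bond orders are Wiberg bond orders in the IAO basis and charges are IAO charges, at B3LYP-D3(BJ)/def2-SVP. By that measure the bond order of C9-C3 at the transition state, 0.21, is smaller than that of C7-C5, 0.56. Set against the product, C9-C3 has covered 22% of the way to its product bond order at the transition state, and C7-C5 has covered 57% of the way to its product bond order. How much electron density has passed between the two molecules? In the calculation partner A has given up 0.27 e of charge at the transition state. Where does the saddle point then lie along the path? The answer needs one figure for both bonds: on average the two forming bonds stand at 39% of their change in bond order at the transition state. As to its position, the blind forecast that the transition state would be central does not hold: the saddle point is early.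

How high is the climb? The convention comes in here: barriers are counted from the separated molecules; unless something else is named they are given in free energy (harmonic, 1 M), in the gas phase, at ωB97M-V/def2-TZVP//B3LYP-D3(BJ)/def2-SVP. How much does the choice of method matter? With the geometries fixed, keeping the structures of the saddle point and of the minima on both sides as B3LYP-D3(BJ)/def2-SVP gave them, the barrier in free energy (harmonic, 1 M) above the separated molecules in the gas phase is 19.2 kcal/mol at B3LYP-D3(BJ)/def2-SVP, 19.0 kcal/mol at B3LYP-D3(BJ)/6-31G(d), 23.6 kcal/mol at B3LYP-D3(BJ)/def2-TZVP, 22.6 kcal/mol at M06-2X/6-311+G(d,p) and 24.9 kcal/mol at ωB97M-V/def2-TZVP. The blind forecast of 25.0 kcal/mol for the barrier in free energy (harmonic, 1 M) above the separated molecules at ωB97M-V/def2-TZVP//B3LYP-D3(BJ)/def2-SVP in the gas phase lies 0.1 kcal/mol over the calculated value and counts as a hit.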